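Can you walk me through this step, atom by atom, from the two molecules on the left to the two on the right?

Gladly; start with the drawing and read what sits at each reacting atom: `Clc1ccc[n:9]c1.[CH2:5]1[O:1][O:4]1>>Clc1ccc[n+:9]([O-:1])c1.[CH2:5]=[O:4]`.

As drawn, from left to right, this step is an oxidation of a pyridine at nitrogen to its N-oxide by a dioxirane.

On the left, N9 is the one nitrogen of a six-membered ring with five carbons, and a ring carbon bearing a hydrogen stands on either side of it. The chlorine sits on a ring carbon two bonds away from N9. N9 itself carries no further group and no formal charge. Its partner is a three-membered ring of C5, O1 and O4, in which C5 is a methylene carbon with two hydrogens. Each oxygen is bonded to the other and to C5, and neither oxygen carries a formal charge.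

On the right stand two molecules again. O1 passes from its ring to N9: N9-O1 is the new bond, and O1-O4 and O1-C5 are both lost. In the product ring, N9 carries a formal positive charge and O1, bonded to N9 alone, a formal negative charge. The second product is formaldehyde, in which O4-C5 rises to a double bond.

All energies are electronic energies in the gas phase; both levels are run on one set of geometries, from B3LYP-D3(BJ)/def2-SVP; by reaction energy is meant the difference between the separate, relaxed molecules of the two sides.

The reaction energy of this step is -32.4 kcal/mol at B3LYP/def2-SVP, -33.2 kcal/mol at B3LYP-D3(BJ)/def2-SVP: the reaction energy shifts by -0.8 kcal/mol.

Within the class, over 36 counted steps, the shift has a median of -0.7 kcal/mol, eight of ten from -1.3 kcal/mol to -0.3 kcal/mol; among those counted, this step lies inside that span.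

For a further step in this class, take 0.7 kcal/mol off its reaction energy at B3LYP/def2-SVP to estimate the one at B3LYP-D3(BJ)/def2-SVP, give or take 0.6 kcal/mol, that span's farthest reach from its median; such a margin covers the move from one level to the other and says nothing of the error left at the second; a margin of more than half the median (0.6 kcal/mol on 0.7 kcal/mol) leaves the sign of the shift settled in eight cases of ten and its size open between -1.3 kcal/mol and -0.3 kcal/mol: what carries over is which way, not how far.

Worked on this step, -32.4 kcal/mol less 0.7 kcal/mol makes -33.1 kcal/mol, where B3LYP-D3(BJ)/def2-SVP gives -33.2 kcal/mol; the two values lie 0.1 kcal/mol apart, inside the margin; without the median shift the two values lie 0.8 kcal/mol apart. This step's reaction energy is better taken from ωB97M-V/def2-TZVP, which on the same geometries gives -26.1 kcal/mol.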